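Notes to self on the cyano shift. What the forecaster could see: the two drawn structures, the list of bonds that change, the level and the medium. What it did not see: any number from the calculation.

The structures first. The reactant is `C[C:5](C)([C:2]#N)[C:1]#[C:4][NH2:6]`, the product `C[C:5](C)=[C:1]([C:2]#N)[C-:4]=[NH2+:6]`. C5 carries two methyl groups, the cyano carbon C2 and the alkyne carbon C1. C1 is triply bonded to C4, and C4 bears the amino nitrogen N6. In the step, C2-C1 forms and C5-C2 breaks, so the cyano group moves from C5 to its neighbour C1. In the drawn product C5 and C1 share a double bond, C1-C4 has dropped from a triple to a single bond, C4-N6 has risen from a single to a double bond, C4 has a formal negative charge and N6 a formal positive one.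

Now the forecast. The forecaster pictured a bridged arrangement with C2 partly bonded to both C5 and C1. It reasoned that the shift would have to build up carbene character at C4 and disrupt the triple bond, so the barrier should be large. The forecaster thought the amino group would take away some of that cost. The forecaster judged the step to cost energy overall, and it reasoned that such a step through a bridged geometry would put the transition state past the midpoint. On the distances, the forecaster expected the new bond to be the shorter of the two and the breaking bond to be somewhat longer.

On to the calculation, geometry first. At the saddle point C2, C1 and C5 make a three-membered ring, with a single imaginary frequency of 499i cm-1. The optimised structure has C2-C1 at 1.51 Å at the transition state. The forecast of 1.90 Å for C2-C1 is 0.39 Å longer than the calculated value. For reference, the same bond ends as C2-C1 at 1.44 Å at the product end of the path. The departing bond starts as C5-C2 at 1.48 Å at the reactant end of the path and is found as C5-C2 at 1.76 Å at the transition state. For this distance, the forecast of 2.08 Å for C5-C2 is 0.32 Å longer than the calculated value.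

How far along are the bonds? A convention before that: the charges are IAO charges and the bond orders are of Wiberg's kind, in the IAO basis, at B3LYP-D3(BJ)/def2-SVP. The saddle point shows C2-C1 with a bond order of 0.81 at the transition state and C5-C2 with a bond order of 0.51. In terms of progress, C2-C1 has covered 75% of the way to its product bond order, while C5-C2 has covered 49% of the way to its product bond order. Averaged, the two forming and breaking bonds have made 62% of their change in bond order on average. As to where the saddle point sits on the path: the blind forecast that the transition state would be late holds: the transition state is late.

Finally the energy. Convention: what follows is electronic energy at M06-2X/def2-TZVP on geometries from B3LYP-D3(BJ)/def2-SVP in the gas phase wherever nothing else is named, with each barrier counted from the minimum at the reactant end of the path. The climb comes out as a barrier in electronic energy above the minimum at the reactant end of the path at M06-2X/def2-TZVP//B3LYP-D3(BJ)/def2-SVP in the gas phase that comes to 62.8 kcal/mol. The blind forecast of 44.0 kcal/mol for the barrier in electronic energy above the minimum at the reactant end of the path at M06-2X/def2-TZVP//B3LYP-D3(BJ)/def2-SVP in the gas phase lies 18.8 kcal/mol under the calculated value.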